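`CCS[C@H]1C[C@@:4]2(C)[N:1]=[CH:8][C@@H:5]1[N:7]=[N:3]2`

What sits on the reacting atoms here? C4 carries a methyl group and has a methylene as neighbour, C5 carries one hydrogen and has the ring carbon with the ethylthio group as neighbour, and C8 carries one hydrogen: `CCS[C@H]1C[C@@:4]2(C)[N:1]=[CH:8][C@@H:5]1[N:7]=[N:3]2>>CCS[C@H]1C[C:4](C)=[N:1][CH:8]=[CH:5]1.[N:7]#[N:3]`. As drawn, from left to right, this step is a retro-Diels-Alder loss of dinitrogen from the bicyclic adduct of an azine and an alkene.

You have one molecule on the left. C4 and C5 are its bridgeheads, and three bridges of two atoms each join them: N3 and N7, then N1 and C8, then the methylene and the carbon with the ethylthio group. What do you get on the right? Two molecules: dinitrogen, made of N3 and N7, and a six-membered ring that holds N1 as its one nitrogen. C4 and C5 are stereocentres on the left and doubly bonded ring atoms on the right. Which bonds are gone? C4-N3 breaks and N7-C5 breaks. Which pairs of atoms are newly joined? None; go through the labels and you will see that the other changes lie in the order of bonds already there. N3-N7 rises to a triple bond, C4-N1 rises to a double bond, C5-C8 rises to a double bond, and C8-N1 drops to a single bond.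

The energies are electronic, in the gas phase; the geometries come from B3LYP-D3(BJ)/def2-SVP and stay the same at both levels; by reaction energy is meant the difference between the separate, relaxed molecules of the two sides. At M06-2X/def2-TZVP this step's reaction energy is -38.1 kcal/mol; at ωB97M-V/def2-TZVP it is -35.5 kcal/mol: a shift of +2.6 kcal/mol. For this class (538 counted steps), the median shift is +2.1 kcal/mol and eight of ten fall between +1.8 kcal/mol and +2.5 kcal/mol; this step, one of those counted, lies over that span. On a further step of the class, the reaction energy at ωB97M-V/def2-TZVP is estimated as the one at M06-2X/def2-TZVP plus 2.1 kcal/mol, usually to within 0.4 kcal/mol (how far the span above reaches from its median); it is the shift's spread that the margin measures: how near either level comes to the true value is another matter. Applied to this step, the rule turns -38.1 kcal/mol into -36.0 kcal/mol (plus 2.1 kcal/mol); the calculation at ωB97M-V/def2-TZVP has -35.5 kcal/mol; the difference, 0.5 kcal/mol, is outside the margin.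

How often such an estimate holds was counted on some computed cases of the class; for further cases it may hold less often.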